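`[CH2:3]=[N+:5]=[N-:1].c1coc([C:9]#[CH:4])n1>>c1coc([C:9]2=[CH:4][CH2:3][N:5]=[N:1]2)n1`

`[CH2:3]=[N+:5]=[N-:1].COC(=O)c1ccc([C:9]#[CH:4])cc1>>COC(=O)c1ccc([C:9]2=[CH:4][CH2:3][N:5]=[N:1]2)cc1`

Taken from left to right as drawn, the one reaction is a 1,3-dipolar cycloaddition of a diazo compound to an alkyne and so is the other.

Same in both: the left-hand side holds the diazo compound `[CH2:3]=[N+:5]=[N-:1]`, with methylene carbon C3 bonded to N5 and N5 bonded to the terminal N1. N5 carries the positive formal charge, N1 the negative one. Its partner on that side, in the oxazol-2-yl member and in the 4-(methoxycarbonyl)phenyl member alike, is a terminal alkyne: C4 bears a hydrogen, C9 bears the group, and C4-C9 is a triple bond.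

The right-hand side of each reaction is one molecule, a five-membered ring running C9, C4, C3, N5, N1 and back to C9, with no formal charges. Two bonds form: C3-C4 and N1-C9. No connection between atoms is gone. C3-N5 drops to a single bond, and C4-C9 is a double bond on the right-hand side.

The one group that is changed stands on C9. In the oxazol-2-yl member it is an oxazole ring, joined to C9 through the ring carbon between its oxygen and its nitrogen. In the 4-(methoxycarbonyl)phenyl member it is a benzene ring joined to C9, with the methyl ester para to that link. In both members the group sits directly on C9, an atom whose bonds change: on an alkyne carbon on the left-hand side, and on a ring carbon bonded to N1 and C4 on the right-hand side. The ester carbonyl stands across the benzene ring from C9.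

The same structures, optimised at B3LYP-D3(BJ)/def2-SVP, are used for both kinds of energy, and the harmonic frequencies come from that level; what is compared throughout is the reaction energy at B3LYP-D3(BJ)/def2-SVP in the gas phase; which member has the lower, that is the more negative, reaction energy is said only for differences above 1.0 kcal/mol; both reaction energies are defined alike: the difference between the separate, relaxed molecules of the two sides, with the left-hand side subtracted; each free energy is that of ideal gases at 1 atm and 298.15 K; two molecules end as one in both reactions: translation and rotation are given up for vibration, a loss of entropy that the free energy counts and the electronic energy does not.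

The reaction energies in electronic energy are -57.3 kcal/mol (the oxazol-2-yl member) and -56.2 kcal/mol (the 4-(methoxycarbonyl)phenyl member): a difference of 1.1 kcal/mol, and the oxazol-2-yl member lies lower.

In free energy the oxazol-2-yl member shows a reaction energy of -40.0 kcal/mol, the 4-(methoxycarbonyl)phenyl member one of -38.7 kcal/mol; the two differ by 1.3 kcal/mol, with the oxazol-2-yl member the lower.

The 4-(methoxycarbonyl)phenyl member's reaction energy less the oxazol-2-yl member's equals the energy of an exchange on paper, in which the 4-(methoxycarbonyl)phenyl member's reaction runs forwards and the oxazol-2-yl member's backwards.

From electronic energy to free energy, +17.3 kcal/mol is the shift of the oxazol-2-yl member's reaction energy and +17.5 kcal/mol that of the 4-(methoxycarbonyl)phenyl member's: the difference goes from +1.1 kcal/mol to +1.3 kcal/mol, a change of 0.2 kcal/mol.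

From 315 reactions of this class 329 pairs were formed and counted: the median shift of a reaction energy is 17.5 kcal/mol in size, the median change of a difference 0.5 kcal/mol; eight in ten differences change by 1.3 kcal/mol or less; 261 pairs can be ranked in electronic energy, and in free energy the ranking is unchanged in 231, reversed in none and lost, as too close, in 30; this pair is part of that count.

In the case of one more pair from this class, estimate the difference in free energy by the one in electronic energy; eight times out of ten the two lie within 1.3 kcal/mol; of the 261 ranked pairs the ranking survives in 231; one reaction energy alone shifts by 17.5 kcal/mol in the median, at least double the 0.5 kcal/mol of a difference; the accuracy of the harmonic treatment is not what these counts test.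

For this pair the rule is off by 0.2 kcal/mol, a miss within the 1.3 kcal/mol that covers eight pairs in ten; and the oxazol-2-yl member keeps the lower reaction energy from electronic energy to free energy.

How often such an estimate holds was counted on some computed cases of the class; for further cases it may hold less often.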